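The bonds to watch carry their labels in `C[Si](C)(C)C[C@H:1]1[CH:8]=[C:3](C)[O:9]1>>C[Si](C)(C)C/[CH:1]=[CH:8]/[C:3](C)=[O:9]`. O9-C1 breaks. O9-C3 rises to a double bond. C8-C1 rises to a double bond. C3-C8 drops to a single bond. Nothing new is joined here: every change sits among the atoms of the ring, and the carbon-oxygen bond at C1 is the one link that is cut outright.

The left side is a four-membered ring of three carbons and one oxygen. The trimethylsilylmethyl group stands on C1 and the methyl group on C3. The right side is an open chain, and C3 has become a ketone carbon. As drawn, from left to right, this step is a four-electron ring opening of a 2H-oxete.

For a chemist planning around this ring, the useful question is plain: how high is the climb from the ring to the open chain? Two more stand behind it. From which point do we start counting? And how far does the answer move when the same structures go to another level of theory?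

Energies are given in electronic energy at ωB97M-V/def2-TZVP//B3LYP-D3(BJ)/def2-SVP in the gas phase, unless something else is named, and a barrier is counted from the reactant at its lowest located minimum. The ring has to cross a barrier in electronic energy above the reactant at its lowest located minimum at ωB97M-V/def2-TZVP//B3LYP-D3(BJ)/def2-SVP in the gas phase that comes to 18.7 kcal/mol.

Now the starting point. One molecule goes to one molecule, so there are no separated partners to count from. The path does have a minimum at its reactant end, and that is a starting point of its own. The same saddle point also carries a barrier in electronic energy above the minimum at the reactant end of the path at ωB97M-V/def2-TZVP//B3LYP-D3(BJ)/def2-SVP in the gas phase that comes to 18.6 kcal/mol.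

Next comes the level of theory. Keeping the structures of the saddle point and of the minima on both sides as B3LYP-D3(BJ)/def2-SVP gave them, the barrier in electronic energy above the reactant at its lowest located minimum in the gas phase is 16.0 kcal/mol at B3LYP-D3(BJ)/def2-SVP, 15.7 kcal/mol at B3LYP-D3(BJ)/6-31G(d), 20.6 kcal/mol at M06-2X/6-311+G(d,p), 20.9 kcal/mol at M06-2X/def2-TZVP and 18.7 kcal/mol at ωB97M-V/def2-TZVP. The level that made the geometries serves as the yardstick for what comes next, and three comparisons with it are worth a chemist's time. Beside it, going from B3LYP-D3(BJ)/def2-SVP to B3LYP-D3(BJ)/6-31G(d)//B3LYP-D3(BJ)/def2-SVP, in electronic energy in the gas phase, moves the barrier, counted from the reactant at its lowest located minimum, by 0.3 kcal/mol, which counts as about the same. Then, going from B3LYP-D3(BJ)/def2-SVP to M06-2X/6-311+G(d,p)//B3LYP-D3(BJ)/def2-SVP, in electronic energy in the gas phase, raises the barrier, counted from the reactant at its lowest located minimum, by 4.6 kcal/mol. And going from B3LYP-D3(BJ)/def2-SVP to M06-2X/def2-TZVP//B3LYP-D3(BJ)/def2-SVP, in electronic energy in the gas phase, raises the barrier, counted from the reactant at its lowest located minimum, by 4.9 kcal/mol.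

That leaves where the step leads, from the ring to the open ketone. The step shows a reaction energy in electronic energy between the minima at the two ends of the path at B3LYP-D3(BJ)/def2-SVP in the gas phase that comes to -28.7 kcal/mol. It also shows a reaction energy in electronic energy between the minima at the two ends of the path at ωB97M-V/def2-TZVP//B3LYP-D3(BJ)/def2-SVP in the gas phase that comes to -25.5 kcal/mol.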